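I begin with what the forecaster could see. It saw the structures and the bonds that change, with the level, the medium and what was asked. It saw no number of the calculation. So I start where it started, from the drawing: `COC(=O)C[N+:9](=[CH2:1])[O-:3].C[Se][CH:6]=[CH2:8]>>COC(=O)C[N:9]1[CH2:1][CH2:8][C@H:6]([Se]C)[O:3]1`.

As drawn, from left to right, this step is a 1,3-dipolar cycloaddition of a nitrone to an alkene.

Partner A is `[CH2:1]=[N+:9]([O-:3])CC(=O)OC`, which bears C1, O3 and N9, and partner B is `[CH2:8]=[CH:6][Se]C`, which bears C6 and C8.

I read the drawing atom by atom. C1 is double-bonded to N9, and N9 carries O3. C6 carries the selenium and is double-bonded to C8. C1-C8 forms and O3-C6 forms, so a five-membered ring closes. C1-N9 drops to a single bond. C8-C6 drops to a single bond too.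

Now the forecast, step by step. The forecaster reasoned that the selenium lone pair would raise the electron density at C8. It reasoned that C8 would pair with the electrophilic nitrone carbon C1. It expected the ester group to affect the dipole only weakly. The forecaster reasoned that counting from the complex would raise the apparent barrier somewhat. It concluded with one figure for that barrier. The forecaster expected the two forming bonds to differ in length. It expected C1-C8 to be the shorter one. It reasoned that C6 would carry partial positive character stabilised by the selenium. It expected O3-C6 to be the longer one. The forecaster reasoned that both bonds would still stand away from their final lengths. It concluded that the transition state would lie early.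

That is the whole bet. I take the calculation one question at a time, geometry before energy.

Is there one saddle point to look at? The path runs in one stage. The optimised structure there has a single imaginary frequency of 393i cm-1.

What does that motion do to the two contacts? C1-C8 makes up 68% of the stretching of the two forming bonds in the imaginary mode, and O3-C6 makes up 32% of the stretching of the two forming bonds in the imaginary mode.

I go to the carbon-carbon contact now. The saddle point has C1-C8 measuring 2.11 Å at the transition state. The forecast of 2.20 Å for C1-C8 proved 0.09 Å too long, which counts as a hit.

Next, the contact to oxygen. Here the geometry shows O3-C6 measuring 2.24 Å. The forecast of 2.50 Å for O3-C6 proved 0.26 Å too long.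

I need the finished ring for scale. It has C1-C8 measuring 1.54 Å at the product end of the path and O3-C6 measuring 1.42 Å.

Distances alone leave me short, so I turn to the bonding. By bond order is meant the Wiberg bond order in the IAO basis, by charge the IAO charge, at B3LYP-D3(BJ)/def2-SVP. The new contacts carry a bond order of 0.44 for C1-C8 at the transition state and a bond order of 0.30 for O3-C6. The old framework shows a bond order of 1.35 for C1-N9, a bond order of 1.52 for C8-C6 and a bond order of 1.21 for N9-O3.

How far along is each new bond? C1-C8 has covered 43% of the way to its product bond order, and O3-C6 has covered 30% of the way to its product bond order. On average the two forming bonds stand at 36% of their change in bond order. The blind forecast that the transition state would be early holds: the saddle point is early.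

Which way do the electrons pass between the partners? I check the frontier orbitals. The gap from the HOMO of partner B to the LUMO of partner A at B3LYP-D3(BJ)/def2-SVP, 4.8 eV, is smaller than the gap from the HOMO of partner A to the LUMO of partner B at B3LYP-D3(BJ)/def2-SVP, 6.2 eV.

Now I need energies, and I fix the convention. Unless the sentence names something else, read every energy as electronic energy at ωB97M-V/def2-TZVP on geometries from B3LYP-D3(BJ)/def2-SVP in the gas phase and every barrier as measured from the complex of the two partners.

What does it cost to reach the saddle-point shapes? The electronic distortion energy of partner A at B3LYP-D3(BJ)/def2-SVP in the gas phase, 15.1 kcal/mol, is larger than that of partner B, 8.9 kcal/mol. Once distorted, the partners meet with an electronic interaction energy of -21.8 kcal/mol between the two distorted partners at the transition state at B3LYP-D3(BJ)/def2-SVP in the gas phase. The 15.1 kcal/mol of electronic energy to distort partner A, the 8.9 kcal/mol of electronic energy to distort partner B and the electronic interaction energy of -21.8 kcal/mol between them add up to the barrier of 2.2 kcal/mol in electronic energy above the separated molecules at B3LYP-D3(BJ)/def2-SVP in the gas phase.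

What does the whole step deliver? The calculation puts it at a reaction energy that comes to -31.8 kcal/mol between the minima at the two ends of the path, in electronic energy at ωB97M-V/def2-TZVP//B3LYP-D3(BJ)/def2-SVP in the gas phase.

One question remains, the height of the climb from the complex. Last comes a barrier that comes to 15.6 kcal/mol above the complex of the two partners, in electronic energy at ωB97M-V/def2-TZVP//B3LYP-D3(BJ)/def2-SVP in the gas phase. The blind forecast of 15.0 kcal/mol for the barrier in electronic energy above the complex of the two partners at ωB97M-V/def2-TZVP//B3LYP-D3(BJ)/def2-SVP in the gas phase proved 0.6 kcal/mol too low, which counts as a hit.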